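Let us put the two molecules on the board: `COC[N:5]=[N+:8]=[N-:7].C[C:6](C1OCCO1)=[CH2:1]>>COC[N:5]1[N:8]=[N:7][CH2:1][C@@:6]1(C)C1OCCO1`. N5, the azide end with a substituent, carries a methoxymethyl group. Its neighbour N8 bears the formal positive charge, and the terminal N7 bears the formal negative one. On the alkene, C1 is a methylene end with only hydrogens on it. C6 is the substituted end: it carries a methyl group and a five-membered ring with two oxygens, attached through the ring carbon that stands between those oxygens.

Now we compare the two sides. N5-C6 forms and N7-C1 forms, so two new bonds join the molecules. C6-C1 drops to a single bond, and N5-N8 drops to a single bond. C6 ends up bonded to N5, C1, the methyl carbon and the ring carbon.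

As drawn, from left to right, this step is a 1,3-dipolar cycloaddition of an azide to an alkene.

The saddle point and the minima on both sides are optimised at B3LYP-D3(BJ)/def2-SVP, and at the saddle point the reacting atoms form a ring of five atoms. Every other level we discuss is a single point on those geometries. So we have two questions on the board. How high is this saddle point? And how far does that number differ from level to level?

The setting, unless another is named: electronic energy, B3LYP-D3(BJ)/def2-SVP, the gas phase, with a barrier measured from the separated molecules.

We begin with the geometry's own level, where the calculation arrives at a barrier of 11.6 kcal/mol at B3LYP-D3(BJ)/def2-SVP in the gas phase, in electronic energy, above the separated molecules. Across the whole step, it gives a -33.6 kcal/mol reaction energy at B3LYP-D3(BJ)/def2-SVP in the gas phase, in electronic energy, between the separate, relaxed molecules of the two sides.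

What happens when we swap the basis set? The computed values are a barrier of 11.1 kcal/mol at B3LYP-D3(BJ)/6-31G(d)//B3LYP-D3(BJ)/def2-SVP in the gas phase, in electronic energy, above the separated molecules, and beside it we write a -33.7 kcal/mol reaction energy at B3LYP-D3(BJ)/6-31G(d)//B3LYP-D3(BJ)/def2-SVP in the gas phase, in electronic energy, between the separate, relaxed molecules of the two sides. With B3LYP-D3(BJ)/def2-SVP as the reference, B3LYP-D3(BJ)/6-31G(d)//B3LYP-D3(BJ)/def2-SVP moves the barrier, counted from the separated molecules, by no more than 0.5 kcal/mol, in electronic energy in the gas phase: the two values count as about the same.

What does another functional, with its own basis set, make of these structures? Here the calculation arrives at a barrier of 16.4 kcal/mol at PBE0-D3(BJ)/def2-TZVP//B3LYP-D3(BJ)/def2-SVP in the gas phase, in electronic energy, above the separated molecules. For the two ends of the step we note a -33.4 kcal/mol reaction energy at PBE0-D3(BJ)/def2-TZVP//B3LYP-D3(BJ)/def2-SVP in the gas phase, in electronic energy, between the separate, relaxed molecules of the two sides. With B3LYP-D3(BJ)/def2-SVP as the reference, PBE0-D3(BJ)/def2-TZVP//B3LYP-D3(BJ)/def2-SVP gives a barrier, counted from the separated molecules, that is 4.8 kcal/mol higher, in electronic energy in the gas phase.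

One level remains on our board. It yields a barrier of 19.0 kcal/mol at ωB97M-V/def2-TZVP//B3LYP-D3(BJ)/def2-SVP in the gas phase, in electronic energy, above the separated molecules. Next to that barrier we write a -34.9 kcal/mol reaction energy at ωB97M-V/def2-TZVP//B3LYP-D3(BJ)/def2-SVP in the gas phase, in electronic energy, between the separate, relaxed molecules of the two sides. With B3LYP-D3(BJ)/def2-SVP as the reference, ωB97M-V/def2-TZVP//B3LYP-D3(BJ)/def2-SVP gives a barrier, counted from the separated molecules, that is 7.4 kcal/mol higher, in electronic energy in the gas phase.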